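The forecaster could see two drawn molecules, the product, the list of bonds that change and the setting of the calculation, but no energy, no distance and no bond order. The reaction as drawn is `[NH:2]=[CH2:6].[H]/[N:3]=[C:5](/C)[CH:7](C)C>>C[C:5]([NH:3][NH:2][CH3:6])=[C:7](C)C`. To fix the names, partner A is `[H]/[N:3]=[C:5](/C)[CH:7](C)C`, which bears N3, H7, C5 and C7, and partner B is `[CH2:6]=[NH:2]`, which bears N2 and C6. In partner A the nitrogen N3 is doubly bonded to C5, C5 carries a methyl group and C7, and C7 carries two methyl groups and the hydrogen H7. Partner B is nothing but the double bond between N2 and C6 with its hydrogens. In the product `[CH3:6][NH:2][NH:3][C:5](C)=[C:7](C)C` the two nitrogens are joined, C6 has become a methyl carbon, and the double bond stands between C5 and C7. Two bonds form, C6-H7 and N3-N2. The one bond that breaks is C7-H7. The reacting atoms N2, N3, C5, C7, H7 and C6 can close a ring of six at the transition state.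

The forecaster pictured one cyclic passage in which the hydrogen would move while the nitrogens join and the double bond shifts. The forecaster reasoned that the three methyl groups should stabilise the developing alkene, and that the tertiary bond to hydrogen on C7 should be relatively weak and help the transfer. Against this, the forecaster argued that a bond between two nitrogens would be weak and burdened by repulsion of the lone pairs, so that the attraction between N3 and N2 should be slight. The forecaster thought that the hydrogen would have to be partly detached while both pi systems are distorted, and that partner B would offer no strongly electron-poor site to ease this. The barrier was expected to be set by this balance. For the geometry, the forecaster assumed that the hydrogen would stand roughly midway in its transfer while the bond between the heavy atoms would still be long. C7-H7 was expected to be clearly stretched beyond its normal length, and N3-N2 was expected to remain well beyond the length of the final single bond. The forecaster judged that the reaction should be close to thermoneutral, and it reasoned that the transition state would be central.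

The geometry comes before the energy. For the nitrogens, the optimised saddle point has an N3-N2 distance of 2.06 Å at the transition state, set against an N3-N2 distance of 1.40 Å at the product end of the path. The blind forecast of 1.95 Å for N3-N2 at the transition state came out 0.11 Å too short, which counts as a hit. The breaking bond starts from a C7-H7 distance of 1.10 Å at the reactant end of the path, and the saddle point shows a C7-H7 distance of 1.60 Å at the transition state. On this length, the forecast of 1.35 Å for C7-H7 came out 0.25 Å too short. The receiving carbon is found with a C6-H7 distance of 1.25 Å, and the finished bond has a C6-H7 distance of 1.11 Å at the product end of the path. The motion across the saddle point belongs to a single imaginary frequency of 712i cm-1; within it, C7-H7 makes up 59% of the stretching of the three forming and breaking bonds in the imaginary mode, and N3-N2 makes up 7% of the stretching of the three forming and breaking bonds in the imaginary mode.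

The energy needs its convention: unless something else is named, an energy here is an electronic energy at ωB97M-V/def2-TZVP on geometries from B3LYP-D3(BJ)/def2-SVP in the gas phase, and a barrier is counted from the complex of the two partners. The two ends of the path are linked by a reaction energy in electronic energy between the minima at the two ends of the path at ωB97M-V/def2-TZVP//B3LYP-D3(BJ)/def2-SVP in the gas phase that comes to 12.5 kcal/mol. At this level and between these minima, the reaction lies further uphill than the forecaster's guess of close to thermoneutral. The climb to the saddle point comes out as a barrier of 54.5 kcal/mol in electronic energy above the complex of the two partners at ωB97M-V/def2-TZVP//B3LYP-D3(BJ)/def2-SVP in the gas phase. With respect to this height, the blind forecast of 34.0 kcal/mol for the barrier in electronic energy above the complex of the two partners at ωB97M-V/def2-TZVP//B3LYP-D3(BJ)/def2-SVP in the gas phase came out 20.5 kcal/mol too low.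

What remains is how far each bond has come; here bond orders are Wiberg bond orders in the IAO basis and charges are IAO charges, at B3LYP-D3(BJ)/def2-SVP. In the calculation, C7-H7 has covered 71% of the way to its product bond order at the transition state, and C6-H7 has covered 67% of the way to its product bond order. For the bond between the nitrogens, N3-N2 has covered 42% of the way to its product bond order. Over the whole set, on average the three forming and breaking bonds stand at 60% of their change in bond order. As to the place of the saddle point on the path, the blind forecast that the transition state would be central does not hold: the saddle point is late.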